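I start with the ring of atoms in which the bonds change, and I write the reaction down so that I can read it: `CO[c:9]1[cH:1][cH:2]o[cH:5]1.Fc1ccccc1C[CH:6]=[O:7]>>CO[C:9]1=[CH:1][C@H:2]2O[C@@H:5]1[C@@H:6](Cc1ccccc1F)[O:7]2`. At the saddle point the reacting atoms form a ring of six atoms: C5, C9, C1, C2, O7 and C6. The calculation has this saddle point as endo. The step drawn here, read from left to right, is a hetero-Diels-Alder reaction of a diene with a heterodienophile.

I read the two sides now. C5-C6 forms. C2-O7 forms. C6-O7 drops to a single bond. In the other partner, C5-C9 and C1-C2 drop to single bonds, and C9-C1 rises to a double bond. The methoxy group stays on C9.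

The saddle point and the minima on both sides were optimised at B3LYP-D3(BJ)/def2-SVP in gas phase. Every other level is a single point on those geometries. Two questions are open. How high is the barrier at the level of the geometry? What do the other levels give on the same structures?

I fix the convention: unless something else is named, barriers are counted from the separated molecules and given in electronic energy, in the gas phase, at B3LYP-D3(BJ)/def2-SVP. The starting value is a barrier of 15.2 kcal/mol at B3LYP-D3(BJ)/def2-SVP in the gas phase, in electronic energy, above the separated molecules.

I turn to the single points and begin with a pair that shares its functional. One member gives a barrier of 11.8 kcal/mol at PBE0-D3(BJ)/def2-SVP//B3LYP-D3(BJ)/def2-SVP in the gas phase, in electronic energy, above the separated molecules. The other member, with its second basis set, gives a barrier of 15.0 kcal/mol at PBE0-D3(BJ)/def2-TZVP//B3LYP-D3(BJ)/def2-SVP in the gas phase, in electronic energy, above the separated molecules. Two levels remain. The calculation has a barrier of 17.2 kcal/mol at M06-2X/6-311+G(d,p)//B3LYP-D3(BJ)/def2-SVP in the gas phase, in electronic energy, above the separated molecules. The final single point has a barrier of 18.0 kcal/mol at ωB97X-D/6-311+G(d,p)//B3LYP-D3(BJ)/def2-SVP in the gas phase, in electronic energy, above the separated molecules.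

Now the reaction energies, in the same order. I begin with a -2.6 kcal/mol reaction energy at B3LYP-D3(BJ)/def2-SVP in the gas phase, in electronic energy, between the separate, relaxed molecules of the two sides. Next comes a -10.3 kcal/mol reaction energy at PBE0-D3(BJ)/def2-SVP//B3LYP-D3(BJ)/def2-SVP in the gas phase, in electronic energy, between the separate, relaxed molecules of the two sides. The pair's second member has a -6.3 kcal/mol reaction energy at PBE0-D3(BJ)/def2-TZVP//B3LYP-D3(BJ)/def2-SVP in the gas phase, in electronic energy, between the separate, relaxed molecules of the two sides. Then I note a -6.3 kcal/mol reaction energy at M06-2X/6-311+G(d,p)//B3LYP-D3(BJ)/def2-SVP in the gas phase, in electronic energy, between the separate, relaxed molecules of the two sides. I close this list with a -4.6 kcal/mol reaction energy at ωB97X-D/6-311+G(d,p)//B3LYP-D3(BJ)/def2-SVP in the gas phase, in electronic energy, between the separate, relaxed molecules of the two sides.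

Now I set each barrier against the level of the geometry, keeping the same order.

With B3LYP-D3(BJ)/def2-SVP as the reference, PBE0-D3(BJ)/def2-SVP//B3LYP-D3(BJ)/def2-SVP gives a barrier, counted from the separated molecules, that is 3.4 kcal/mol lower, in electronic energy in the gas phase.

I take the second member of the pair.

With B3LYP-D3(BJ)/def2-SVP as the reference, PBE0-D3(BJ)/def2-TZVP//B3LYP-D3(BJ)/def2-SVP moves the barrier, counted from the separated molecules, by no more than 0.2 kcal/mol, in electronic energy in the gas phase: the two values count as about the same.

Two levels are still open.

With B3LYP-D3(BJ)/def2-SVP as the reference, M06-2X/6-311+G(d,p)//B3LYP-D3(BJ)/def2-SVP gives a barrier, counted from the separated molecules, that is 2.0 kcal/mol higher, in electronic energy in the gas phase.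

One comparison remains.

With B3LYP-D3(BJ)/def2-SVP as the reference, ωB97X-D/6-311+G(d,p)//B3LYP-D3(BJ)/def2-SVP gives a barrier, counted from the separated molecules, that is 2.8 kcal/mol higher, in electronic energy in the gas phase.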